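The ethoxycarbonyl member: `CCOC(=O)[C:1]1=[CH:5][C:8](=O)[C@@H:3]1[Si](C)(C)C>>CCOC(=O)/[C:1]([CH:5]=[C:8]=O)=[CH:3]/[Si](C)(C)C`. The methoxymethyl member: `COC[C:1]1=[CH:5][C:8](=O)[C@H:3]1[Si](C)(C)C>>COC/[C:1]([CH:5]=[C:8]=O)=[CH:3]/[Si](C)(C)C`. The pair shown is made of two reactions of a single class: from left to right as drawn, an electrocyclic ring opening of a cyclobutenone to a vinylketene each time.

Both the ethoxycarbonyl member and the methoxymethyl member have a cyclobutenone on the left-hand side, a ring of four carbon atoms that carries a ketone carbonyl and a trimethylsilyl group. In each, C1 and C5 share the ring double bond, C8 is the carbonyl carbon, and C3 bears the trimethylsilyl group and links C8 to C1. The right-hand side of each is an open-chain vinylketene, with C8 as the ketene carbon that bears the oxygen and C5 as the carbon beside it. In both reactions C8-C3 breaks, and the ring is open. C8-C5 rises to a double bond, C1-C3 rises to a double bond, and C5-C1 drops to a single bond. The one group that is changed is the substituent on C1: an ethoxycarbonyl group, bound through its carbonyl carbon, in the ethoxycarbonyl member, and a methoxymethyl group, bound through its methylene carbon, in the methoxymethyl member. On both sides of each reaction this group sits directly on C1, an atom whose bonds to C5 and C3 both change.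

One definition serves both members: right-hand side less left-hand side, taken between the reactant and the product, each at its lowest located minimum; a difference of 1.0 kcal/mol or less is too close to call; above that, the lower reaction energy is the more negative or less positive one; the four reaction energies are electronic energies, computed for the gas phase; reactants and products keep the structures optimised at B3LYP-D3(BJ)/def2-SVP, at whichever level their energy is computed. The ethoxycarbonyl member's reaction energy at M06-2X/def2-TZVP amounts to -7.1 kcal/mol, the methoxymethyl member's to -5.0 kcal/mol: a difference of 2.1 kcal/mol, and the ethoxycarbonyl member lies lower. For the reaction energy at ωB97M-V/def2-TZVP the calculation returns -4.7 kcal/mol for the ethoxycarbonyl member and -2.5 kcal/mol for the methoxymethyl member: the ethoxycarbonyl member is lower in reaction energy by 2.2 kcal/mol. Run the methoxymethyl member's reaction forwards and the ethoxycarbonyl member's backwards, on paper: the energy of that exchange is the methoxymethyl member's reaction energy less the ethoxycarbonyl member's. From M06-2X/def2-TZVP to ωB97M-V/def2-TZVP, +2.4 kcal/mol is the shift of the ethoxycarbonyl member's reaction energy and +2.5 kcal/mol that of the methoxymethyl member's; the difference was +2.1 kcal/mol and becomes +2.2 kcal/mol: a change of 0.1 kcal/mol. Within the class (350 counted pairs from 307 reactions), one reaction energy shifts by 2.4 kcal/mol and a pair's difference by 0.3 kcal/mol (median sizes); in eight pairs out of ten the difference changes by 0.6 kcal/mol at most; a lower member can be named at M06-2X/def2-TZVP in 247 pairs: at ωB97M-V/def2-TZVP the same member is lower in 229, the other in none, and the call is too close in 18; this pair was itself counted. For one more pair from the class, the difference at ωB97M-V/def2-TZVP can be put equal to the one at M06-2X/def2-TZVP, a rule that is off by 0.6 kcal/mol or less eight times out of ten; the lower member stays the lower in 229 of 247 pairs that can be ranked; single reaction energies are shifted at least twice as much, 2.4 kcal/mol against 0.3 kcal/mol in the median; the accuracy of either level is not what these counts test. The rule, applied to this pair, misses by 0.1 kcal/mol, within the 0.6 kcal/mol allowed; the ranking is the same both times: the ethoxycarbonyl member lies lower at M06-2X/def2-TZVP and at ωB97M-V/def2-TZVP.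

How often such an estimate holds was counted on some computed cases of the class; for further cases it may hold less often.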